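In the reactant `C[S@:1](=[O:3])[C:5](C)(C)[CH2:2]c1c(F)c(F)c(F)c(F)c1F`, the sulfur S1 carries a methyl group, the oxygen O3 through a double bond, and the carbon C5, and it is drawn with a defined configuration. C5 bears two methyl groups besides S1 and C2. Next to it, C2 is a methylene carbon with two hydrogens, one of them H2, and a pentafluorophenyl group. That group is a benzene ring of six carbons, five of which carry one fluorine atom each, while the sixth is the point of attachment. The product side consists of two molecules, `C[S:1][OH:3]` and `C[C:5](C)=[CH:2]c1c(F)c(F)c(F)c(F)c1F`. The step drawn here, read from left to right, is a sulfoxide syn elimination. The sulfur-containing product holds S1, its methyl group, O3 and H2: S1 is joined by single bonds to the methyl carbon and to O3, and O3 carries the former H2. The link between sulfur and oxygen is drawn double in the reactant and single in this product. The other product is an alkene, with two methyl groups on C5 and with one hydrogen and the pentafluorophenyl group on C2. The H2-O3 bond forms, joining the hydrogen taken from C2 to the oxygen. The H2-C2 bond breaks. The C5-S1 bond breaks as well, and this is the bond that separates the two product molecules. The C2-C5 bond rises to a double bond. S1 bears no configuration mark on the product side. One set of geometries, optimised at B3LYP-D3(BJ)/def2-SVP, serves both levels; reaction energies are differences between the separate, relaxed molecules of the two sides; the comparison is of electronic energies in the gas phase. At B3LYP/def2-SVP this step's reaction energy is 0.6 kcal/mol; at B3LYP-D3(BJ)/def2-SVP it is 10.7 kcal/mol: a shift of +10.1 kcal/mol. For this class (87 counted steps), the median shift is +7.5 kcal/mol, with eight of ten between +6.2 kcal/mol and +11.4 kcal/mol; this step, one of those counted, lies inside that span. As to a further step of the class, the class's rule gives that step's reaction energy at B3LYP-D3(BJ)/def2-SVP as the one at B3LYP/def2-SVP plus 7.5 kcal/mol, give or take 3.9 kcal/mol, that span's farthest reach from its median; what the margin covers is the shift's spread among the counted steps, not the error of either level. Applied to this step, the rule turns 0.6 kcal/mol into 8.1 kcal/mol (plus 7.5 kcal/mol); the value computed at B3LYP-D3(BJ)/def2-SVP is 10.7 kcal/mol; the two values lie 2.6 kcal/mol apart, inside the margin.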